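Bonds to make and break in `CC[C:8](CC)=[N+:1](C)[BH-:6](C)C>>CC[CH:8](CC)[N:1](C)[B:6](C)C`: H6-C8 forms and B6-H6 breaks, as the hydrogen H6 moves from boron B6 over to carbon C8. For a synthetic chemist, the starting material is dimethylborane sitting on the nitrogen of the methylimine of diethyl ketone. It is one neutral molecule with two formal charges on neighbouring atoms: N1 carries the plus, B6 carries the minus, and a single bond joins them. Nitrogen N1 is the imine nitrogen, double-bonded to C8, and it carries one methyl group. Carbon C8 is the imine carbon and carries two ethyl groups, each attached through its methylene carbon, with the same group on either side. Boron B6 carries two methyl groups and H6, the one hydrogen on boron. Nothing comes in from outside: the hydrogen travels within the one molecule, between two atoms that are both bonded to N1. In the product C8 bears the former H6, C8-N1 drops to a single bond, and both formal charges are gone, with B6 bonded to three atoms: N1 and the two methyl carbons.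

A card (a summary in numbers, counted over reactions of one class) of this reaction's class rests on 57 reactions that we have computed ourselves; each is, as drawn, a hydride shift from boron to carbon in the Lewis adduct of a borane and an imine; these reactions all start from the adduct of borane, dimethylborane, or another borane with a hydrogen on boron, and the N-methylimine of cyclobutanone, an imine of formaldehyde, an imine of acetone, or an N-methyl ketimine with two identical carbon groups on the imine carbon, and have their barrier counted from that adduct, not from the free reactants. The level is ωB97M-V/def2-TZVP//B3LYP-D3(BJ)/def2-SVP in the gas phase, the energies are electronic, and a barrier counts from the minimum at the reactant end of the path. Half of the card's barriers lie under 25.1 kcal/mol, half over it; the middle eight tenths reach from 20.9 kcal/mol to 28.8 kcal/mol. Estimating each member by the median of all the others gives a mean absolute error of 2.6 kcal/mol, and 49% of the members come out within two kcal/mol. Estimated from the other members alone, this reaction's barrier is 25.1 kcal/mol. The barrier that the calculation finds for this reaction is 23.9 kcal/mol. Held against the range that eight in ten of the card's barriers fill, this barrier lies inside it. Estimate and calculation lie 1.2 kcal/mol apart, the estimate too high; on the mean the card errs by 2.6 kcal/mol, so this miss is the smaller. At the saddle point, H6-C8 spans 1.88 Å to 1.99 Å over the card's middle eight tenths, is estimated at 1.93 Å and calculated at 1.90 Å; B6-H6 spans 1.25 Å to 1.27 Å over the card's middle eight tenths, is estimated at 1.26 Å and calculated at 1.27 Å.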